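How high is the barrier of the step `[H]/N=N/[CH:8]=[N:5]\[H].N=[C:2](N)[NH2:7]>>[H]/N=N/[CH:8]([NH:5]/[C:2](N)=N/[H])[NH2:7]`, and what do I allow for on a next step of its class?

Start with the bonds that have to be made and broken. N7-C8 and C2-N5 are the new bonds, C2-N7 breaks, and C8-N5 drops to a single bond. Steps of two public data sets, computed anew, with the same pattern of forming, breaking and order-changing bonds between the same elements make up its class.

Take the first molecule, `[H]/N=N/[CH:8]=[N:5]\[H]`. It is an open chain of four heavy atoms: a terminal nitrogen with one hydrogen, a nitrogen-nitrogen double bond, then C8, which carries one hydrogen of its own and a double bond to N5. N5 carries one hydrogen. The second molecule, `N=[C:2](N)[NH2:7]`, is guanidine. Its central carbon, C2, carries three nitrogens: an imino nitrogen with one hydrogen, held by a double bond; an amino group that stands outside the bond changes; and N7, a second amino group with two hydrogens. Both molecules are neutral as drawn, and neither holds a ring.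

Now read the labels across the two molecules. N7 starts on C2 and ends on C8, while N5 starts on C8 alone and ends between C8 and C2. The imino nitrogen and the amino group stay on C2, the nitrogen-nitrogen double bond stays as drawn, and every hydrogen stays on the atom that bears it. At the saddle point the reacting atoms C2, N5, C8 and N7 form a ring of four atoms.

The product is `[H]/N=N/[CH:8]([NH:5]/[C:2](N)=N/[H])[NH2:7]`. C8 now bears four single-bonded neighbours: its hydrogen, the two-nitrogen chain, N5 and N7. N5 links C8 to C2.

Gas phase, electronic energies, barriers from the separated molecules; the geometries come from B3LYP-D3(BJ)/def2-SVP. This step's barrier is 47.0 kcal/mol at M06-2X/def2-TZVP and 46.4 kcal/mol at ωB97M-V/def2-TZVP: it moves by -0.6 kcal/mol. The class's own record, 106 steps computed alike: a median move of -0.8 kcal/mol, eight of ten from -1.7 kcal/mol to 0.0 kcal/mol: this step lies inside that span. In eight of ten or more of these steps the class's median, added to the barrier at M06-2X/def2-TZVP, gave the barrier at ωB97M-V/def2-TZVP to within 0.9 kcal/mol: on a next step of the class computed alike allow for that much. For this step too the sum came within the allowance: 46.2 kcal/mol, 0.2 kcal/mol from its barrier at ωB97M-V/def2-TZVP; with nothing added the two barriers lie 0.6 kcal/mol apart; this step is itself among the 106 steps counted.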